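A: Start with the drawing. The tert-butyl member is `CC(C)(C)[C:8]1=[CH:5][C@:4]2(Cl)[C:2](=O)[O:9][C@H:7]1[CH:10]=[CH:1]2` and the methylthio member is `CS[C:8]1=[CH:5][C@:4]2(Cl)[C:2](=O)[O:9][C@H:7]1[CH:10]=[CH:1]2`. Both carry a lactone bridge, C2 and O9, across the ring carbons C4 and C7.

B: Where do the groups sit?

A: C4 holds a chlorine atom and the carbonyl carbon C2. C7 holds a hydrogen and the ring oxygen O9. The varied group stands on C8, which has a double bond to C5 and a single bond to C7.

B: Then the varied group sits on no atom that loses a bond.

A: Right. It sits next to C7, one of the atoms that does.

B: And what has to happen?

A: The drawn reaction is `CC(C)(C)[C:8]1=[CH:5][C@:4]2(Cl)[C:2](=O)[O:9][C@H:7]1[CH:10]=[CH:1]2>>O=[C:2]=[O:9].CC(C)(C)[c:8]1[cH:7][cH:10][cH:1][c:4](Cl)[cH:5]1`. C4-C2 breaks and C7-O9 breaks, carbon dioxide leaves, and a benzene ring remains with chlorine on C4 and the varied group on C8. The methylthio member gives `CSc1cccc(Cl)c1` by the same two breaks.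

B: What would one expect from changing that group?

A: The forecaster reasoned that electron deficiency would grow at C7 as the carbon-oxygen bond stretched. It mistakenly thought the sulfur lone pair on C8 could spread that deficiency onto sulfur; C8 is the middle carbon of an allyl unit, so resonance can carry the deficiency to C5 but not to C8 or its sulfur. In the forecaster's view the tert-butyl group would be only a weak inductive donor and would delocalize no charge. The forecaster concluded that the methylthio member would have the lower barrier, and it guessed a size for the gap. In the calculation, barriers are counted from the reactant at its lowest located minimum; unless something else is named they are given in electronic energy, in the gas phase, at ωB97M-V/def2-TZVP//B3LYP-D3(BJ)/def2-SVP. The blind forecast that the methylthio member would have the lower barrier does not hold: the barrier in electronic energy above the reactant at its lowest located minimum at ωB97M-V/def2-TZVP//B3LYP-D3(BJ)/def2-SVP in the gas phase for the methylthio member, 21.1 kcal/mol, is higher than that for the tert-butyl member, 19.6 kcal/mol. On the size of the gap, the blind forecast of 1.5 kcal/mol for the gap by which the methylthio member would lie below the other, both barriers taken in electronic energy above the reactant at its lowest located minimum at ωB97M-V/def2-TZVP//B3LYP-D3(BJ)/def2-SVP in the gas phase, came out 3.0 kcal/mol too large.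

B: Put from one member to the other, what is the difference?

A: In the computed energies, the barrier in electronic energy above the reactant at its lowest located minimum at ωB97M-V/def2-TZVP//B3LYP-D3(BJ)/def2-SVP in the gas phase of the methylthio member lies 1.5 kcal/mol above that of the tert-butyl member.

B: Now the transition states. C7-O9 sits next to the changed group. Then comes C4-C2, on the carbon that holds chlorine. How long is each bond, and how far has each come?

A: Bond orders are Wiberg bond orders in the IAO basis, at B3LYP-D3(BJ)/def2-SVP. For these bonds, the two members are about the same in the C4-C2 distance, the C7-O9 distance, the share of its change in bond order that C4-C2 has made and the share of its change in bond order that C7-O9 has made, all at the transition state. Along the path, the transition state is central in both members.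

B: And where does the step end?

A: Both members end in carbon dioxide and a chlorinated benzene ring. The reaction energy in electronic energy between the separate, relaxed molecules of the two sides at ωB97M-V/def2-TZVP//B3LYP-D3(BJ)/def2-SVP in the gas phase for the tert-butyl member, -44.8 kcal/mol, and that for the methylthio member, -45.5 kcal/mol, are about the same.

B: What do the barriers look like at the level of the geometries?

A: There, the barrier in electronic energy above the reactant at its lowest located minimum at B3LYP-D3(BJ)/def2-SVP in the gas phase for the tert-butyl member, 14.6 kcal/mol, is lower than that for the methylthio member, 16.1 kcal/mol.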